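In `COC(=O)[c:8]1c(=O)o[cH:6][cH:1][cH:7]1.c1csc([CH:5]=[CH2:9])c1>>COC(=O)[C@:8]12C(=O)O[C@H:6]([CH:1]=[CH:7]1)[C@@H:5](c1cccs1)[CH2:9]2`, the bonds to be made are C8-C9 and C6-C5.

As drawn, from left to right, this step is a Diels-Alder reaction of a 2-pyrone with an alkene.

Which atoms does each molecule bring? The pyrone is a six-membered ring of C8, C7, C1, C6, a ring oxygen and a lactone carbonyl carbon. C8 carries the methyl ester group and stands next to that carbonyl carbon; C6 carries one hydrogen and is bonded to the ring oxygen; C7 and C1 each carry one hydrogen and link C8 to C6. The alkene has two carbons: C5 carries one hydrogen and a thiophene ring, bonded through the ring carbon next to sulfur, and C9 is a methylene end.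

Which bonds change their order as drawn? The pyrone is drawn with double bonds at C8-C7 and C1-C6 and a single bond at C7-C1. C8-C7 and C1-C6 each drop to a single bond, C7-C1 rises to a double bond, and C9-C5 of the alkene drops to a single bond. No bond breaks outright.

What is new in the product? A ring of six carbons, C8, C7, C1, C6, C5 and C9, closes, and the lactone unit of the pyrone now spans C8 and C6 as a bridge. C8 is a quaternary carbon bearing the ester group, the lactone carbonyl carbon, C7 and C9. C6 bears the ring oxygen, C1, C5 and its hydrogen.

Electronic energies in the gas phase, barriers from the separated molecules; both levels on geometries from B3LYP-D3(BJ)/def2-SVP.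

19.7 kcal/mol at M06-2X/def2-TZVP, 19.4 kcal/mol at ωB97M-V/def2-TZVP: this step's barrier moves by -0.3 kcal/mol between the two. Its class, 180 steps computed alike, has a median of +0.1 kcal/mol for that change, with eight of ten from -0.3 kcal/mol to +0.4 kcal/mol: this step lies at the lower edge of that span. A small median move, +0.1 kcal/mol: the allowance is what to mind; for a next step of this class computed alike, add the class's median to its barrier at M06-2X/def2-TZVP and allow 0.4 kcal/mol either way for the barrier at ωB97M-V/def2-TZVP: in the class itself that held for eight of ten or more of the steps. Left as it stands, this step's 19.7 kcal/mol at M06-2X/def2-TZVP lies 0.3 kcal/mol from its barrier at ωB97M-V/def2-TZVP; with the median added the sum reads 19.8 kcal/mol and misses by 0.4 kcal/mol: within the allowance; here the barrier at M06-2X/def2-TZVP taken as it is lies nearer than the sum. This step is itself among the 180 steps counted.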